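`C[C:6]1=[CH:1][CH:5]=[CH:7]CC1.O=[N+]([O-])[C:9]#[C:4]C(F)(F)F>>C[C@:6]12CC[C@H:7]([CH:5]=[CH:1]1)[C:9]([N+](=O)[O-])=[C:4]2C(F)(F)F`

`Cl[C:6]1=[CH:1][CH:5]=[CH:7]CC1.O=[N+]([O-])[C:9]#[C:4]C(F)(F)F>>O=[N+]([O-])[C:9]1=[C:4](C(F)(F)F)[C@@:6]2(Cl)CC[C@@H:7]1[CH:5]=[CH:1]2`

The pair shown is made of two reactions of a single class: each time, from left to right as drawn, a Diels-Alder reaction with an alkyne as the dienophile.

The single change between the two structures is the group on C6: a methyl group in the methyl member, a chloro group in the chloro member. The left-hand side of each reaction holds two separate molecules. One is a six-membered carbon ring with the double bonds C6-C1 and C5-C7, closed from C7 back to C6 by two methylene carbons. The other is an alkyne whose triple bond C4-C9 carries a trifluoromethyl group on C4 and a nitro group on C9. The right-hand side of each reaction holds one bicyclic molecule. It has two bonds that the left-hand side lacks: C6-C4 and C7-C9. C6-C1 and C5-C7 each drop to a single bond, C1-C5 rises to a double bond, and C4-C9 is a double bond on the right-hand side. The atoms C6, C1, C5, C7, C9 and C4 make up a new six-membered ring, and three bridges link C6 with C7: C1-C5, C4-C9 and the two methylene carbons. The changed group is bonded to C6 on both sides, directly on an atom whose bonds change. On the left-hand side C6 is a doubly bonded ring carbon; on the right-hand side it is a ring-junction carbon bearing the group, C1, C4 and a methylene carbon. C4 stands next to the group's carbon, and C7 lies across the ring from it.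

Neither the level nor the medium changes: each number is a reaction energy at B3LYP-D3(BJ)/def2-SVP in the gas phase; either member's reaction energy is a difference between the separate, relaxed molecules of the two sides: right-hand side less left-hand side; lower means more negative or less positive, and a lower member is named only where the two differ by more than 1.0 kcal/mol; structures are not part of the comparison: reactants and products are those of B3LYP-D3(BJ)/def2-SVP, and so are the harmonic frequencies; zero-point correction means adding, for each molecule, the energy that its harmonic vibrations keep at absolute zero.

Taken in electronic energy, the reaction energy is -71.6 kcal/mol in the methyl member's case and -67.8 kcal/mol in the chloro member's: the methyl member is lower in reaction energy by 3.8 kcal/mol.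

For the reaction energy in the zero-point-corrected energy the calculation returns -66.8 kcal/mol for the methyl member and -63.6 kcal/mol for the chloro member: a difference of 3.2 kcal/mol, and the methyl member lies lower.

The chloro member's reaction energy less the methyl member's equals the energy of an exchange on paper, in which the chloro member's reaction runs forwards and the methyl member's backwards.

The methyl member's reaction energy shifts by +4.8 kcal/mol between electronic energy and the zero-point-corrected energy; the chloro member's shifts by +4.2 kcal/mol; with its sign, the difference is +3.8 kcal/mol before and +3.2 kcal/mol after the change, 0.6 kcal/mol apart.

In this class, where 112 pairs of 157 reactions are counted, signs aside, the median is 4.7 kcal/mol for a reaction energy's shift and 0.2 kcal/mol for a difference's change, and 0.4 kcal/mol bounds the change in eight pairs out of ten; ranking is possible in electronic energy for 92 pairs: in the zero-point-corrected energy the ranking comes out the same in 90, opposite in none, too close to call in 2; this pair was itself counted for the class.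

If a further pair from the class is to be judged, carry the difference in electronic energy over unchanged; eight times out of ten the difference in the zero-point-corrected energy lies within 0.4 kcal/mol of that; the lower member stays the lower in 90 of 92 pairs that can be ranked; for a single reaction energy the median shift is 4.7 kcal/mol: at least twice a difference's 0.2 kcal/mol; agreement between the two settings is counted; the accuracy of the harmonic treatment is a separate matter.

Held against that rule, this pair's difference changes by 0.6 kcal/mol, outside the rule's 0.4 kcal/mol; in electronic energy as in the zero-point-corrected energy, the lower reaction energy belongs to the methyl member.

How often such an estimate holds was counted on some computed cases of the class; for further cases it may hold less often.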